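The ring of `FC(F)(F)O[c:8]1nc[cH:7][n:2][n:3]1` holds three nitrogen atoms and three carbon atoms. C8 carries the trifluoromethoxy group and stands next to N3. C7 carries a hydrogen and stands next to N2, and N2 and N3 are bonded to each other. The ring's third nitrogen atom sits on C8, and the remaining ring carbon sits on C7. In `Brc1ccc(C[C:5]#[CH:4])cc1` the triple bond ends in C4, which carries a hydrogen, while C5 carries the methylene group that links it to the bromophenyl ring.

Which bonds change when these two molecules meet? The step as drawn is `FC(F)(F)O[c:8]1nc[cH:7][n:2][n:3]1.Brc1ccc(C[C:5]#[CH:4])cc1>>FC(F)(F)O[c:8]1nc[cH:7][cH:4][c:5]1Cc1ccc(Br)cc1.[N:2]#[N:3]`. C8-C5 and C7-C4 form, C8-N3 and N2-C7 break, and N2 and N3 leave as dinitrogen. The new six-membered ring holds one nitrogen atom. The trifluoromethoxy group and the bromobenzyl group stand on neighbouring ring atoms, C8 and C5, and the bromine keeps its place on the benzene ring.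

What kind of step is this?

As drawn, from left to right, this step is a Diels-Alder reaction of a triazine or pyridazine with an alkyne in which dinitrogen leaves in the same kinetic step. From the saddle point the path followed at this level leads down to the aromatic ring and dinitrogen and passes the bicyclic adduct's geometry without stopping at a minimum.

Where do the energies come from? The saddle point and the minima on both sides were optimised at B3LYP-D3(BJ)/def2-SVP, in the gas phase. Every other level here is a single point on those geometries.

How high does the saddle point stand at each level? For the energies that come now, unless something else is named, barriers are counted from the separated molecules and given in electronic energy, in the gas phase, at B3LYP-D3(BJ)/def2-SVP. The calculation gives a 17.7 kcal/mol barrier at B3LYP-D3(BJ)/def2-SVP in the gas phase, in electronic energy, above the separated molecules. The next single point comes to a 15.1 kcal/mol barrier at PBE0-D3(BJ)/def2-SVP//B3LYP-D3(BJ)/def2-SVP in the gas phase, in electronic energy, above the separated molecules. Then comes a 21.1 kcal/mol barrier at ωB97X-D/def2-SVP//B3LYP-D3(BJ)/def2-SVP in the gas phase, in electronic energy, above the separated molecules. The last single point brings a 22.6 kcal/mol barrier at ωB97M-V/def2-TZVP//B3LYP-D3(BJ)/def2-SVP in the gas phase, in electronic energy, above the separated molecules.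

What does the whole step release at each level? The step comes out with a reaction energy of -102.8 kcal/mol at B3LYP-D3(BJ)/def2-SVP in the gas phase, in electronic energy, between the separate, relaxed molecules of the two sides. Next stands a reaction energy of -103.8 kcal/mol at PBE0-D3(BJ)/def2-SVP//B3LYP-D3(BJ)/def2-SVP in the gas phase, in electronic energy, between the separate, relaxed molecules of the two sides. Then comes a reaction energy of -104.7 kcal/mol at ωB97X-D/def2-SVP//B3LYP-D3(BJ)/def2-SVP in the gas phase, in electronic energy, between the separate, relaxed molecules of the two sides. The last entry is a reaction energy of -103.6 kcal/mol at ωB97M-V/def2-TZVP//B3LYP-D3(BJ)/def2-SVP in the gas phase, in electronic energy, between the separate, relaxed molecules of the two sides.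

How far does each barrier lie from the one at the geometry's own level? Take the single points in the same order. In electronic energy in the gas phase, the change from B3LYP-D3(BJ)/def2-SVP to PBE0-D3(BJ)/def2-SVP//B3LYP-D3(BJ)/def2-SVP lowers the barrier, counted from the separated molecules, by 2.6 kcal/mol. Next, in electronic energy in the gas phase, the change from B3LYP-D3(BJ)/def2-SVP to ωB97X-D/def2-SVP//B3LYP-D3(BJ)/def2-SVP raises the barrier, counted from the separated molecules, by 3.4 kcal/mol. Last, in electronic energy in the gas phase, the change from B3LYP-D3(BJ)/def2-SVP to ωB97M-V/def2-TZVP//B3LYP-D3(BJ)/def2-SVP raises the barrier, counted from the separated molecules, by 4.9 kcal/mol.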